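In `CC/[N:6]=[O+:1]/[CH2-:8]` the reacting atoms lie in a row: N6, which carries an ethyl group, is drawn with a double bond to the positively charged O1, and O1 is bonded to the methylene carbon C8, which bears the formal negative charge. The partner `O[CH2:5]O` offers a single carbon, C5, holding two hydroxyl groups and the hydrogen H5. The product `CC[NH:6][O:1][CH2:8][CH:5](O)O` shows what has to happen. C5-H5 breaks. N6-H5 forms, and C5-C8 forms as well, so the carbon with its two hydroxyl groups ends up on the former methylene end while its hydrogen ends up on nitrogen. O1 stays between N6 and C8 throughout.

All stationary points of this step were optimised at B3LYP-D3(BJ)/def2-SVP in the gas phase. Two questions are open. How high is the saddle point of this step above its starting materials? And how does that figure differ when other levels are applied as single points on the same set of optimised structures?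

A convention comes before any figure: barriers are counted from the separated molecules; unless something else is named they are given in electronic energy, in the gas phase, at B3LYP-D3(BJ)/def2-SVP. The geometry's own level yields a 20.4 kcal/mol barrier in electronic energy above the separated molecules at B3LYP-D3(BJ)/def2-SVP in the gas phase.

Single points on these structures come next, taken in turn. Here the single points return a 25.4 kcal/mol barrier in electronic energy above the separated molecules at B3LYP/def2-SVP//B3LYP-D3(BJ)/def2-SVP in the gas phase. As a difference, going from B3LYP-D3(BJ)/def2-SVP to B3LYP/def2-SVP//B3LYP-D3(BJ)/def2-SVP, in electronic energy in the gas phase, raises the barrier, counted from the separated molecules, by 5.0 kcal/mol.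

Two further sets of single points remain. One of them puts the step at a 23.7 kcal/mol barrier in electronic energy above the separated molecules at M06-2X/def2-TZVP//B3LYP-D3(BJ)/def2-SVP in the gas phase. Set against the starting value, going from B3LYP-D3(BJ)/def2-SVP to M06-2X/def2-TZVP//B3LYP-D3(BJ)/def2-SVP, in electronic energy in the gas phase, raises the barrier, counted from the separated molecules, by 3.4 kcal/mol.

For the other, the result is a 22.8 kcal/mol barrier in electronic energy above the separated molecules at ωB97M-V/def2-TZVP//B3LYP-D3(BJ)/def2-SVP in the gas phase. In this case, going from B3LYP-D3(BJ)/def2-SVP to ωB97M-V/def2-TZVP//B3LYP-D3(BJ)/def2-SVP, in electronic energy in the gas phase, raises the barrier, counted from the separated molecules, by 2.5 kcal/mol.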